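A: The opening thought on seeing `c1ccc([C@@H:7]2[C:6](c3ncco3)=[CH:8][CH2:4][N:9]=[N:1]2)cc1>>c1ccc(/[CH:7]=[C:6](/c2ncco2)[CH:8]=[CH2:4])cc1.[N:1]#[N:9]` goes to the small molecule on the right. As drawn, from left to right, this step is a retro-Diels-Alder loss of dinitrogen from a 3,6-dihydropyridazine to a diene. The six-membered ring of the reactant holds a carbon-carbon double bond and a nitrogen-nitrogen double bond. C7 carries the phenyl group, C6 carries the oxazolyl ring, and C4 is a methylene. C7-N1 and C4-N9 break, N1 and N9 leave as dinitrogen, and the four carbons stay behind as the diene.

B: What did the forecaster make of that?

A: The forecaster reasoned that triple-bonded dinitrogen should be an exceptionally stable fragment. It reasoned that the diene should add to the gain through conjugation into both rings. The forecaster concluded that the step should be strongly exothermic. It expected an early transition state, with both breaking bonds stretched only moderately.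

B: Would the two bonds stretch alike?

A: The forecaster argued that the phenyl group should help carry whatever develops at C7. It argued that the plain methylene C4 should get no such help. It guessed C7-N1 to be the longer bond, and it expected C4-N9 to stay near an ordinary single-bond length.

B: And the height of the barrier?

A: The forecaster thought the favourable energetics should keep the barrier down. It reasoned that the benzylic position at C7 should lower the barrier further.

B: Now the calculation. Begin with the bond on C7.

A: The optimised structures have a C7-N1 distance of 1.52 Å at the reactant end of the path and a C7-N1 distance of 1.89 Å at the transition state. The forecast of 2.05 Å for C7-N1 came out 0.16 Å too long.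

B: And the methylene end?

A: There the calculation has a C4-N9 distance of 1.50 Å at the reactant end of the path and a C4-N9 distance of 1.80 Å at the transition state. The forecast of 1.85 Å for C4-N9 came out 0.05 Å too long, which counts as a hit. The bond does, however, stretch further than in the forecaster's verbal guess that it would stay near an ordinary single-bond length. C4-N9 at the transition state, 1.80 Å, is shorter than C7-N1, 1.89 Å.

B: How far have those two bonds come at the saddle point?

A: The charges are IAO charges and the bond orders are of Wiberg's kind, in the IAO basis, at B3LYP-D3(BJ)/def2-SVP. The computed values are a bond order of 0.53 for C7-N1 at the transition state and a bond order of 0.60 for C4-N9. C7-N1 has made 42% of its change in bond order, and C4-N9 has made 38% of its change in bond order. On average the two breaking bonds stand at 40% of their change in bond order. The blind forecast that the transition state would be early holds: the saddle point is early. At the transition state, C7-N1 and C4-N9 are about equally far along, with a synchronicity of 0.94 at the transition state. The path runs in one stage.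

B: What about the bonds that stay in the fragments?

A: The carbon chain shows a bond order of 1.21 for C7-C6 at the transition state, a bond order of 1.28 for C8-C4 and a bond order of 1.50 for C6-C8. The nitrogen pair has a bond order of 2.37 for N9-N1.

B: That leaves the energies. What is the convention?

A: For everything that comes now, unless something else is named, an energy here is an electronic energy at ωB97M-V/def2-TZVP on geometries from B3LYP-D3(BJ)/def2-SVP in the gas phase, and a barrier is counted from the minimum at the reactant end of the path. The whole step carries a reaction energy in electronic energy between the minima at the two ends of the path at ωB97M-V/def2-TZVP//B3LYP-D3(BJ)/def2-SVP in the gas phase that comes to -34.9 kcal/mol.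

B: And the climb to the saddle point?

A: The calculation gives a 13.1 kcal/mol barrier in electronic energy above the minimum at the reactant end of the path at ωB97M-V/def2-TZVP//B3LYP-D3(BJ)/def2-SVP in the gas phase. The blind forecast of 22.0 kcal/mol for the barrier in electronic energy above the minimum at the reactant end of the path at ωB97M-V/def2-TZVP//B3LYP-D3(BJ)/def2-SVP in the gas phase came out 8.9 kcal/mol too high.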